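On the left of `COC(=O)[C:9]1=[CH:6][C@H:1]2[C@H](C(F)(F)C(F)(F)F)C[C@@H:3]1[O:4][C:2]2=O>>COC(=O)[C:9]1=[CH:3]C[C@@H](C(F)(F)C(F)(F)F)[CH:1]=[CH:6]1.O=[C:2]=[O:4]`, the methyl ester group sits on C9, one of the two alkene carbons, and the other alkene carbon, C6, bears one hydrogen. C1 and C3 are the bridgehead carbons, each with one hydrogen. C1 is bonded to C6, to C2 and to the ring carbon that bears the pentafluoroethyl group, so that group stands one carbon away from C1. C3 is bonded to C9, to O4 and to a methylene carbon, and this methylene links C3 to the carbon with the pentafluoroethyl group. C2 is a carbonyl carbon: it holds a doubly bonded oxygen that has no label, a single bond to O4 and a single bond to C1. The ester group is therefore attached next to C3 and C6, while the pentafluoroethyl group is attached on the opposite side of the ring, next to C1.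

The step drawn here, read from left to right, is a retro-Diels-Alder loss of carbon dioxide from the bicyclic adduct of a 2-pyrone and an alkene.

Three bridges join the bridgehead carbons in the reactant, `COC(=O)[C:9]1=[CH:6][C@@H:1]2[C:2](=O)[O:4][C@H:3]1C[C@H]2C(F)(F)C(F)(F)F`: C6 and C9 as the alkene pair, C2 and O4 as the lactone pair, and the substituted carbon with the methylene as the saturated pair. Each bridge has two atoms, and the carbocycle has six: C1, C6, C9, C3, the methylene and the substituted carbon.

Two bonds break in this step, C1-C2 and C3-O4. These are the two links between the lactone bridge and the carbocycle, so the whole bridge leaves as one molecule, `O=[C:2]=[O:4]`. In that molecule O4-C2 rises to a double bond, and C2 keeps its carbonyl oxygen.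

What remains is the carbocycle, `COC(=O)[C:9]1=[CH:3]C[C@@H](C(F)(F)C(F)(F)F)[CH:1]=[CH:6]1`. Inside it, C1-C6 rises to a double bond, C9-C3 rises to a double bond, and C6-C9 drops to a single bond. The four carbons C1, C6, C9 and C3 now form a conjugated diene, with C1 and C3 at its ends, each bearing one hydrogen. The methyl ester group stands on C9, an inner carbon of that diene. The pentafluoroethyl group stays on its saturated carbon beside C1, and the methylene stays beside C3.

How far a bond has come means the share that it has made of its change in Wiberg bond order between the path's two ends; energies are electronic, at B3LYP-D3(BJ)/def2-SVP, in the gas phase, counted from the minimum at the reactant end of the path. This step's barrier is 32.6 kcal/mol and its reaction energy -9.0 kcal/mol. The saddle point in numbers: C1-C2 1.85 Å (bond order 0.53) and C3-O4 2.12 Å (bond order 0.30). There the two breaking bonds have come 55% of their way on the mean; in its class, 246 steps computed alike, the median is 54% and eight of ten lie between 53% and 55%: this step lies at the upper edge of that span, within a point of its end. Cut in two at their median reaction energy, -9.5 kcal/mol, these steps stand so: the more downhill half has its saddle points at a median of 54%, the other half at 54%: within a point of each other: in this class the two halves do not part; this step is of the less downhill half. Its class beside two others computed alike, in the order of their median reaction energies; each gives that median and the median of how far the bonds have come at the saddle points: a 1,3-dipolar cycloaddition of a nitrile oxide to a thiocarbonyl group, 72 steps: -35.0 kcal/mol, 23%; this step's class, 246 steps: -9.5 kcal/mol, 54%; a loss of dihydrogen from a cyclohexa-1,4-diene to an arene, 113 steps: -2.4 kcal/mol, 48%. In 0 of every 100 steps of this step's class the bond that stands in C1-C2's place is further along at the saddle point than the one in C3-O4's, in 100 the other way round; in 0 the two are level or no call can be made; in this step C3-O4 is the further along. On a next step of this step's class allow for one point to either side of the class's median: eight of ten or more of its steps lie within that. At the more reliable ωB97M-V/def2-TZVP the median reaction energy for the 1,3-dipolar cycloaddition of a nitrile oxide to a thiocarbonyl group would be about -45 kcal/mol in place of -35.0 kcal/mol.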